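`[CH:9]#[N+:8][S-:6].C[C:4](C)=[CH:7]c1ccco1`

The bonds to be made and the bonds to be reduced in order, C9-C7, S6-C4, C9-N8 and C7-C4, carry the atom labels of the reaction `[CH:9]#[N+:8][S-:6].C[C:4](C)=[CH:7]c1ccco1>>C[C:4]1(C)[S:6][N:8]=[CH:9][C@H:7]1c1ccco1`. The step drawn here, read from left to right, is a 1,3-dipolar cycloaddition of a nitrile sulfide to an alkene. The nitrile sulfide `[CH:9]#[N+:8][S-:6]` is a chain of three heavy atoms: C9 bears one hydrogen and is triply bonded to N8, and N8 is singly bonded to the terminal S6. As drawn, N8 carries a formal positive charge and S6 a formal negative charge, so the molecule is neutral overall. The alkene `C[C:4](C)=[CH:7]c1ccco1` has its double bond between C4 and C7. C4 carries two methyl groups. C7 carries one hydrogen and a furan ring, attached through the ring carbon next to the ring oxygen. No bond of the furan ring stands among those that change. The two ends of the three-atom chain meet the two ends of the double bond. The carbon end C9 forms the new bond C9-C7 to the alkene carbon that bears hydrogen, and the sulfur end S6 forms the new bond S6-C4 to the alkene carbon with the two methyl groups. N8, the middle atom of the chain, takes no new partner. In the same step C9-N8 drops to a double bond and C7-C4 drops to a single bond. The product `C[C:4]1(C)[S:6][N:8]=[CH:9][C@H:7]1c1ccco1` holds a new five-membered ring of S6, N8, C9, C7 and C4 and is drawn without formal charges. In it C4 bears S6, C7 and the two methyl groups, and C7, a stereocentre as drawn, bears its hydrogen, the furan ring, C4 and C9. Both barriers count from the separated molecules, at B3LYP-D3(BJ)/def2-SVP in the gas phase, with geometries and harmonic frequencies of that level; in this class two molecules meet at the saddle point. Zero-point energy is what a molecule's vibrations keep at absolute zero; a barrier takes in its change from starting point to saddle point. A correction of +1.1 kcal/mol leads from 7.6 kcal/mol in electronic energy to 8.7 kcal/mol with zero-point energy. In the 491 reactions counted for this class the median correction is +1.0 kcal/mol, four in five from +0.7 kcal/mol to +1.3 kcal/mol. A margin of 0.3 kcal/mol around the electronic barrier plus 1.0 kcal/mol took in at least four in five of these reactions: keep it for a further reaction. 7.6 kcal/mol plus 1.0 kcal/mol makes 8.6 kcal/mol; computed: 8.7 kcal/mol; the gap, 0.1 kcal/mol, lies inside the margin.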